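First thought on seeing the drawing, before any calculation: two molecules become one ring, `Clc1ccccc1[N:3]=[N+:1]=[N-:5].C[C:8](C=O)=[CH2:7]>>C[C@:8]1(C=O)[N:5]=[N:1][N:3](c2ccccc2Cl)[CH2:7]1`. The step drawn here, read from left to right, is a 1,3-dipolar cycloaddition of an azide to an alkene. Partner A is `[N-:5]=[N+:1]=[N:3]c1ccccc1Cl`, which bears N1, N3 and N5, and partner B is `[CH2:7]=[C:8](C)C=O`, which bears C7 and C8.

Reading the drawing atom by atom, partner A holds a chain of three nitrogens, N3, N1 and N5, with the formal positive charge on N1 and the formal negative charge on N5. N3 carries the chlorophenyl ring. In partner B, C7 is a methylene end with two hydrogens, and C8 carries the methyl group and the formyl group. Two bonds form, N3-C7 and N5-C8, and they close a five-membered ring that runs C8, N5, N1, N3, C7. In the drawn product N3-N1 drops to a single bond, C7-C8 drops to a single bond, and C8 is a quaternary stereocentre. The path in question is the s-cis one, with the oxygen of the carbonyl group on C8 on the same side of its bond to C8 as the double bond C7-C8.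

The forecaster reasoned that the azide would lose its linear delocalisation as it bends toward the alkene, and it expected the barrier to come from that cost. It thought the ortho chlorine would draw electron density from the azide and nudge the barrier upward. The forecaster expected the two new bonds to be unequal at the transition state. The forecaster reasoned that formation of N5-C8 would trail because C8 would end up quaternary with both the methyl and the formyl group on it. The forecaster argued that the chlorophenyl group on N3 would discourage the N3-C7 approach only slightly. It concluded that N5-C8 should be the longer bond and N3-C7 the shorter one. Both bonds were expected to be short of complete, and the forecaster pictured the two partners as only mildly distorted. It concluded that the transition state would sit in the middle of the path.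

Start with the two bonds that close the ring. The optimised transition state has N3-C7 at 2.03 Å at the transition state. The forecast of 2.12 Å for N3-C7 was 0.09 Å too long, which counts as a hit. For the other new bond the same structure has N5-C8 at 2.24 Å. The forecast of 2.36 Å for N5-C8 was 0.12 Å too long, which counts as a hit. Set side by side, N5-C8 at the transition state, 2.24 Å, is longer than N3-C7, 2.03 Å. In the finished ring the calculation has N3-C7 at 1.47 Å at the product end of the path and N5-C8 at 1.50 Å.

How far have the bonds come at the saddle point? Bond orders are Wiberg bond orders in the IAO basis and charges are IAO charges, at B3LYP-D3(BJ)/def2-SVP. The two new bonds carry a bond order of 0.39 for N3-C7 at the transition state and a bond order of 0.30 for N5-C8. The bonds inside the two partners stand at a bond order of 1.36 for N3-N1, a bond order of 1.45 for C7-C8 and a bond order of 2.13 for N5-N1. N3-C7 stands at 41% of its change in bond order, and N5-C8 stands at 31% of its change in bond order. On average the two forming bonds stand at 36% of their change in bond order, and the calculation puts the balance between them at a synchronicity of 0.86 at the transition state. The blind forecast that the transition state would be central does not hold: the transition state is early.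

What does it cost to get there? What follows is electronic energy with zero-point energy at ωB97M-V/def2-TZVP on geometries from B3LYP-D3(BJ)/def2-SVP in the gas phase, with each barrier counted from the complex of the two partners, wherever nothing else is named. On the frontier orbitals, the gap from the HOMO of partner B to the LUMO of partner A at B3LYP-D3(BJ)/def2-SVP, 5.8 eV, is larger than the gap from the HOMO of partner A to the LUMO of partner B at B3LYP-D3(BJ)/def2-SVP, 4.6 eV. On the cost of reshaping the two molecules, the electronic distortion energy of partner B at B3LYP-D3(BJ)/def2-SVP in the gas phase, 10.0 kcal/mol, is smaller than that of partner A, 19.9 kcal/mol. Over the whole step the calculation arrives at a -21.6 kcal/mol reaction energy at ωB97M-V/def2-TZVP//B3LYP-D3(BJ)/def2-SVP in the gas phase, in electronic energy with zero-point energy, between the minima at the two ends of the path.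

The height of the barrier remains. On the geometries optimised at B3LYP-D3(BJ)/def2-SVP, the saddle point's and those of the minima on both sides, the barrier in electronic energy with zero-point energy above the complex of the two partners in the gas phase comes to 17.2 kcal/mol at B3LYP-D3(BJ)/def2-SVP, 20.9 kcal/mol at M06-2X/6-311+G(d,p), 20.6 kcal/mol at ωB97X-D/6-311+G(d,p), 22.3 kcal/mol at ωB97X-D/def2-TZVP and 20.1 kcal/mol at ωB97M-V/def2-TZVP. The blind forecast of 20.5 kcal/mol for the barrier in electronic energy with zero-point energy above the complex of the two partners at ωB97M-V/def2-TZVP//B3LYP-D3(BJ)/def2-SVP in the gas phase was 0.4 kcal/mol too high, which counts as a hit.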